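Let us start with what the forecaster saw: the structures, the bonds that change, the level and the medium, and no number from the calculation. Here is the step as drawn: `CC[N:8](/[CH:9]=[N:6]/c1cccc([N+](=O)[O-])c1)[C:1](C)=O>>CC/[N:8]=[CH:9]/[N:6](c1cccc([N+](=O)[O-])c1)[C:1](C)=O`. The step drawn here, read from left to right, is a 1,3-shift of an acyl group between the two nitrogens of an amidine. On the left, N8 carries the ethyl group and the acetyl group through C1, and it is joined to C9. C9 is double-bonded to N6, which bears the meta-nitrophenyl group. On the right, the acetyl group sits on N6, and N8 keeps its ethyl group. So C1-N8 breaks and C1-N6 forms in the same step, while N8-C9 rises to a double bond and C9-N6 drops to a single bond.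

Now let us retrace the forecaster's thinking at the board. The forecaster pictured a cyclic transition state with C1 bonded to both nitrogens. It reasoned that such a shift would be costly with no base or solvent to stabilize charge separation. The forecaster reasoned that the ethyl group would leave N8 the richer nitrogen and the acetyl in a well-stabilized amide. It reasoned that the meta-nitrophenyl group would drain N6 and make it a poorer amide partner. The forecaster concluded that moving the acetyl from N8 to N6 would be uphill. An uphill step should place the transition state somewhat toward the product side. The forecaster reasoned that the constrained geometry would force both partial bonds to develop at once. It expected the two distances to end up close together, with C1-N6 marginally shorter than C1-N8. It expected a central transition state, balanced between the two ends.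

Our yardstick for the two bonds at C1 comes from the optimised minima, with C1-N8 at 1.42 Å at the reactant end of the path and C1-N6 at 1.42 Å at the product end of the path. We now walk up to the transition state and look at C1 again. On the bond that forms we find C1-N6 at 1.77 Å at the transition state. The forecast of 1.88 Å for C1-N6 is 0.11 Å longer than the calculated value and counts as a hit. The bond that breaks comes out with C1-N8 at 1.80 Å. The forecast of 1.94 Å for C1-N8 is 0.14 Å longer than the calculated value and counts as a hit.

Distances tell us where the atoms sit, and we also want a measure of bonding. Bond orders are Wiberg bond orders in the IAO basis and charges are IAO charges, at B3LYP-D3(BJ)/def2-SVP. For the two bonds at C1 we write C1-N6 with a bond order of 0.54 at the transition state and C1-N8 with a bond order of 0.51. The two amidine bonds carry N8-C9 with a bond order of 1.54 and C9-N6 with a bond order of 1.35. How far has each bond at C1 travelled? C1-N6 has made 50% of its change in bond order, and C1-N8 has made 53% of its change in bond order. On average the two forming and breaking bonds stand at 52% of their change in bond order. C1-N8 and C1-N6 are about equally far along at the transition state. Now the look of the transition state as a whole: the blind forecast that the transition state would be central holds: this is a central transition state.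

The charges come next, each beside its value in the reactant. The acetyl carbon shows a charge of 0.43 e on C1 at the reactant end of the path, then a charge of 0.45 e on C1 at the transition state. The nitrogen losing the acetyl group shows a charge of -0.16 e on N8 at the reactant end of the path, then a charge of -0.22 e on N8 at the transition state. The nitrogen receiving it carries a charge of -0.32 e on N6 at the reactant end of the path, then a charge of -0.24 e on N6 at the transition state.

That leaves the energies, and we should fix our convention before writing any of them on the board. Unless something else is named, an energy here is an electronic energy with zero-point energy at ωB97M-V/def2-TZVP on geometries from B3LYP-D3(BJ)/def2-SVP in the gas phase and a barrier is counted from the minimum at the reactant end of the path. What separates the two ends of the step? The calculation gives a reaction energy that comes to 5.6 kcal/mol in electronic energy with zero-point energy between the minima at the two ends of the path at ωB97M-V/def2-TZVP//B3LYP-D3(BJ)/def2-SVP in the gas phase. How far does a continuum medium move the barrier? The barrier, counted from the reactant at its lowest located minimum, moves by 0.4 kcal/mol on the way from the gas phase into a conductor-like polarizable continuum model of toluene, at B3LYP-D3(BJ)/def2-SVP, in electronic energy: the two values count as about the same. The barrier, counted from the reactant at its lowest located minimum, falls by 1.1 kcal/mol on the way from the gas phase into the SMD (solvation model based on density) continuum model of toluene, at B3LYP-D3(BJ)/def2-SVP, in electronic energy. The barrier, counted from the reactant at its lowest located minimum, moves by 0.8 kcal/mol on the way from the gas phase into a conductor-like polarizable continuum model of acetonitrile, at B3LYP-D3(BJ)/def2-SVP, in electronic energy: the two values count as about the same. Last comes the height of the climb itself, across the functionals. On the geometries optimised at B3LYP-D3(BJ)/def2-SVP, the saddle point's and those of the minima on both sides, the barrier in electronic energy with zero-point energy above the minimum at the reactant end of the path in the gas phase comes to 34.6 kcal/mol at B3LYP-D3(BJ)/def2-SVP, 38.2 kcal/mol at M06-2X/6-31G(d), 33.5 kcal/mol at PBE0-D3(BJ)/def2-SVP, 35.3 kcal/mol at ωB97X-D/def2-SVP and 36.1 kcal/mol at ωB97M-V/def2-TZVP. The blind forecast of 31.0 kcal/mol for the barrier in electronic energy with zero-point energy above the minimum at the reactant end of the path at ωB97M-V/def2-TZVP//B3LYP-D3(BJ)/def2-SVP in the gas phase lies 5.1 kcal/mol under the calculated value.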